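Which bonds have to be made, and which broken, can be read from the drawing: `C/[N+:3]([CH2-:5])=[CH:9]\C#N.CC(=O)N[CH:4]=[CH2:8]>>CC(=O)N[C@H:4]1[C@@H:9](C#N)[N:3](C)[CH2:5][CH2:8]1`. As drawn, from left to right, this step is a 1,3-dipolar cycloaddition of an azomethine ylide to an alkene.

Two new bonds are needed, C9-C4 and C5-C8, and the drawing shows none breaking outright. The ylide, `C/[N+:3]([CH2-:5])=[CH:9]\C#N`, is a chain of three atoms: C5, N3 and C9. Its middle atom, N3, carries the formal positive charge and a methyl group. C5, at one end of the chain, is a methylene end with the formal negative charge and a single bond to N3. C9, at the other end, carries one hydrogen and a cyano group, and it is joined to N3 by the drawn double bond. The alkene, `CC(=O)N[CH:4]=[CH2:8]`, brings two reacting carbons. C4 carries one hydrogen and the nitrogen of an acetamide group, and that nitrogen keeps its own hydrogen and its acetyl group. C8 is a methylene end with two hydrogens and nothing else beyond its double bond to C4.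

The labels pair the ends of the two molecules. C9, with the cyano group, forms a bond to C4, with the acetamide nitrogen. The methylene end C5 forms a bond to the methylene end C8. C4-C8 drops to a single bond.

The product, `CC(=O)N[C@H:4]1[C@@H:9](C#N)[N:3](C)[CH2:5][CH2:8]1`, has a new five-membered ring of N3, C5, C8, C4 and C9, and neither formal charge remains. N3 is now a neutral ring nitrogen with three single bonds, one of them to its methyl group. C4 and C9 are drawn as stereocentres, C4 bearing the acetamide nitrogen and C9 the cyano group.

Gas phase, electronic energies, barriers from the complex of the two partners; the geometries come from B3LYP-D3(BJ)/def2-SVP. At B3LYP-D3(BJ)/def2-SVP the saddle point lies 4.5 kcal/mol below the separated molecules and above the complex to which they first bind, 11.7 kcal/mol below them: the barriers here count from that complex. Keep basis-set superposition in mind: with a double-zeta basis, partners that sit close use each other's basis functions, so the complex and the saddle point both come out a few kcal/mol too low relative to the separated molecules. +3.0 kcal/mol: by so much this step's barrier moves from B3LYP-D3(BJ)/def2-SVP, 7.2 kcal/mol, to ωB97M-V/def2-TZVP, 10.2 kcal/mol. For that change the class's median is +1.5 kcal/mol over 308 steps computed alike; eight of ten lie between +0.4 kcal/mol and +2.5 kcal/mol; this step lies over the upper end of that span. In eight of ten or more of these steps the class's median, added to the barrier at B3LYP-D3(BJ)/def2-SVP, gave the barrier at ωB97M-V/def2-TZVP to within 1.1 kcal/mol: on a next step of the class computed alike allow for that much. For this step the sum is 8.7 kcal/mol and the barrier at ωB97M-V/def2-TZVP 10.2 kcal/mol: 1.5 kcal/mol apart, outside the allowance; with nothing added the two barriers lie 3.0 kcal/mol apart; this step is itself among the 308 steps counted.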